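Note to self, read the drawing before anything else: `C[N+:1](C)([CH2:9][C:4](C(F)F)=[CH2:2])[O-:3]>>C[N:1](C)[O:3][CH2:2][C:4](C(F)F)=[CH2:9]`. O3 sits on the cationic nitrogen N1, which also bears two methyl groups. N1 is joined to the methylene carbon C9, C9 is joined to C4, and C4 carries the double bond to the methylene end C2. As drawn, C2-O3 forms and C9-N1 breaks, while C4-C9 rises to a double bond and C2-C4 drops to a single bond. The one thing varied is the group on C4: difluoromethyl in this drawing, propanoyl in `[CH2:2]=[C:4]([CH2:9][N+:1](C)(C)[O-:3])C(=O)CC`. C4 belongs to neither the forming bond nor the breaking bond, but it is bonded to both C2 and C9, so the varied group stands next to the reacting atoms.

The forecaster reasoned that O3 would act as a nucleophile toward C2 and that negative character would gather on C4. A propanoyl carbonyl should make C2 more electrophilic in the reactant and should spread the charge on C4 onto its oxygen. The forecaster assumed that the conjugation of the carbonyl would persist in the transition state. The difluoromethyl group should withdraw by induction alone and should give just a mild effect. The forecaster expected the propanoyl member to have the lower barrier, and it guessed a size for the gap.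

What follows is electronic energy at ωB97M-V/def2-TZVP on geometries from B3LYP-D3(BJ)/def2-SVP in the gas phase, with each barrier counted from the reactant at its lowest located minimum, wherever nothing else is named. As to the order of the two members, the blind forecast that the propanoyl member would have the lower barrier holds: the barrier in electronic energy above the reactant at its lowest located minimum at ωB97M-V/def2-TZVP//B3LYP-D3(BJ)/def2-SVP in the gas phase for the difluoromethyl member, 22.2 kcal/mol, is higher than that for the propanoyl member, 17.3 kcal/mol. The blind forecast of 2.5 kcal/mol for the gap by which the propanoyl member would lie below the other, both barriers taken in electronic energy above the reactant at its lowest located minimum at ωB97M-V/def2-TZVP//B3LYP-D3(BJ)/def2-SVP in the gas phase, came out 2.4 kcal/mol too small. In the calculation, the barrier in electronic energy above the reactant at its lowest located minimum at ωB97M-V/def2-TZVP//B3LYP-D3(BJ)/def2-SVP in the gas phase of the difluoromethyl member lies 4.9 kcal/mol above that of the propanoyl member.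

Now the transition states, bond by bond, beginning with the forming C2-O3. The bond orders are of Wiberg's kind, in the IAO basis, at B3LYP-D3(BJ)/def2-SVP. At the new bond, C2-O3 at the transition state of the propanoyl member, 1.98 Å, is shorter than that bond at the transition state of the difluoromethyl member, 2.09 Å. Counted in bond order, the share of its change in bond order that C2-O3 has made at the transition state of the difluoromethyl member, 35%, is smaller than that at the transition state of the propanoyl member, 41%.

Over at the breaking bond, C9-N1 at the transition state of the difluoromethyl member, 2.13 Å, is longer than that bond at the transition state of the propanoyl member, 1.96 Å. On the bond-order scale, the share of its change in bond order that C9-N1 has made at the transition state of the propanoyl member, 45%, is smaller than that at the transition state of the difluoromethyl member, 58%. Within each member, at the transition state of the difluoromethyl member, C2-O3 is less advanced than C9-N1, and C9-N1 and C2-O3 are about equally far along at the transition state of the propanoyl member. The transition state is central in both members. At the end of the step, the reaction energy in electronic energy between the reactant and the product, each at its lowest located minimum at ωB97M-V/def2-TZVP//B3LYP-D3(BJ)/def2-SVP in the gas phase for the propanoyl member, -10.6 kcal/mol, and that for the difluoromethyl member, -10.4 kcal/mol, are about the same.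

Does the C9-N1 distance at the transition state go along with the barrier in this pair?

In this pair the lower barrier in electronic energy above the reactant at its lowest located minimum at ωB97M-V/def2-TZVP//B3LYP-D3(BJ)/def2-SVP in the gas phase goes with the shorter C9-N1 distance at the transition state.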